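The bonds to be made and broken can be read between the labelled atoms of the drawing: `C/[N:5]=[N+:8](\C)[N-:4]C(=O)C(F)(F)F.[CH:1]#[CH:3]>>C[N:5]1[N:8](C)[N:4](C(=O)C(F)(F)F)[CH:3]=[CH:1]1`. The step drawn here, read from left to right, is a 1,3-dipolar cycloaddition of an azimine to an alkyne.

Start with what has to be made. N5-C1 forms and N4-C3 forms, so each carbon of the alkyne ends up tied to one end of a chain of three nitrogens. Those are the two new bonds in the drawing, and no bond is broken outright. The other changes are changes of bond order. N5-N8 drops to a single bond. C1-C3 is drawn as a triple bond in the reactant and as a double bond in the product. N8-N4 is drawn as a single bond on both sides.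

Now the two partners. In `C/[N:5]=[N+:8](\C)[N-:4]C(=O)C(F)(F)F` the nitrogens form an open chain, N5, N8, N4. N5 carries a methyl group and is double-bonded to N8. N8, the middle nitrogen, carries the second methyl group and a formal positive charge. N4 carries the formal negative charge and a trifluoroacetyl group, attached through its carbonyl carbon, with the three fluorines on the carbon next to that carbonyl. The other partner, `[CH:1]#[CH:3]`, is acetylene: C1 and C3 each carry one hydrogen and nothing else.

At the saddle point the reacting atoms form a ring of five atoms.

The product holds a new five-membered ring of three nitrogens and two carbons, with no formal charges left on N8 and N4.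

Geometries from B3LYP-D3(BJ)/def2-SVP; on them electronic energies in the gas phase, barriers from the separated molecules. The barrier of this step: 13.4 kcal/mol at M06-2X/def2-TZVP; 12.3 kcal/mol at ωB97M-V/def2-TZVP; the move, -1.1 kcal/mol. Eight of ten of the 255 steps of its class computed alike show a move between -1.7 kcal/mol and -0.2 kcal/mol, with a median of -0.9 kcal/mol: this step lies inside that span. A next step of this class computed alike: its barrier at M06-2X/def2-TZVP plus the class's median, give or take 0.8 kcal/mol, is what to expect at ωB97M-V/def2-TZVP: it held in eight of ten or more of these steps. Tried on this step: 12.5 kcal/mol expected, 12.3 kcal/mol found at ωB97M-V/def2-TZVP: off by 0.2 kcal/mol, inside the allowance.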